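As drawn, `CC[n:9]1[n:2][c:5](C(OC)OC)[o:8][c:6]1=O>>CC[N-:9][N+:2]#[C:5]C(OC)OC.O=[C:6]=[O:8]` places an ethyl group on N9 and a dimethoxymethyl group on C5. The step drawn here, read from left to right, is a loss of carbon dioxide from a 1,3,4-oxadiazol-2(3H)-one to a nitrile imine. The carbon of the dimethoxymethyl group bears two methoxy groups and one hydrogen, and it is joined to the reactant's ring through C5. That ring has five atoms, read round as N9, N2, C5, O8 and C6. C6 carries a carbonyl oxygen outside the ring and is bonded to N9 and O8, and C5 is bonded to N2 and O8. The reactant is one neutral molecule, and the product side holds two separate molecules. One is carbon dioxide, made up of C6, O8 and the carbonyl oxygen; C6-O8, a single bond in the ring, rises to a double bond. The other is an open chain running from N9 through N2 to C5. In this chain N9 bears a formal negative charge and has N2 and the ethyl carbon as its two partners. N2 bears a formal positive charge, and C5-N2 is drawn as a triple bond. Two bonds break, C5-O8 and N9-C6. No bond forms between atoms that are unbonded in the reactant. The comparison is of electronic energies in the gas phase; reaction energies are differences between the separate, relaxed molecules of the two sides; both levels are run on one set of geometries, from B3LYP-D3(BJ)/def2-SVP. For this step the calculation gives a reaction energy of 46.5 kcal/mol at B3LYP-D3(BJ)/def2-SVP and of 49.6 kcal/mol at ωB97M-V/def2-TZVP, a shift of +3.1 kcal/mol. Within the class, over 111 counted steps, the median shift is +4.0 kcal/mol, with eight of ten between +3.3 kcal/mol and +4.9 kcal/mol; this step is among those counted and lies under that span. As to a further step of the class, the class's rule gives its reaction energy at ωB97M-V/def2-TZVP as the one at B3LYP-D3(BJ)/def2-SVP plus 4.0 kcal/mol, allowing 0.9 kcal/mol, that span's farthest reach from its median; the margin is on the shift between the two levels alone, not on how accurate either level is. This step by the rule: 46.5 kcal/mol plus 4.0 kcal/mol comes to 50.5 kcal/mol; the value computed at ωB97M-V/def2-TZVP is 49.6 kcal/mol, 0.9 kcal/mol away, inside the margin; since the margin is the span's longer side, a step beyond the end nearer the median can still lie inside it.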